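On the left of `COC(OC)/C(C)=[C:5]1\[CH2:1][C:2](=O)[O:4]1>>COC(OC)C(C)=[C:5]=[O:4].O=[C:2]=[CH2:1]` stands a lactone with a four-membered ring. C2 carries the carbonyl oxygen and is bonded to the methylene carbon C1 and to the ring oxygen O4. C5 links C1 and O4, and its double bond runs out of the ring to a carbon bearing a methyl group and a dimethoxymethyl group. C1-C5 and C2-O4 break, while C1-C2 and O4-C5 each gain double-bond character. As drawn, from left to right, this step is a [2+2] cycloreversion of a 4-alkylidene beta-lactone to two ketenes.

From the structures one would expect a clearly uphill step, with two energy-rich ketenes at the end. The forecaster reasoned that opening the small ring would pay back a good deal of energy, but that losing the ester group and one strong bond would cost more. The forecaster argued that the methyl and dimethoxymethyl groups should steady the substituted ketene somewhat, so the climb should be a bit smaller than for the bare methylene lactone. The barrier should sit above the reaction energy, since the reverse joining of two ketenes should need activation of its own. The forecaster reasoned that adding this activation to the reaction energy would give the forward barrier.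

How high is the saddle point? Energies are given in electronic energy at ωB97M-V/def2-TZVP//B3LYP-D3(BJ)/def2-SVP in the gas phase, unless something else is named, and a barrier is counted from the reactant at its lowest located minimum. The calculation finds a 47.5 kcal/mol barrier in electronic energy above the reactant at its lowest located minimum at ωB97M-V/def2-TZVP//B3LYP-D3(BJ)/def2-SVP in the gas phase. The blind forecast of 52.0 kcal/mol for the barrier in electronic energy above the reactant at its lowest located minimum at ωB97M-V/def2-TZVP//B3LYP-D3(BJ)/def2-SVP in the gas phase lies 4.5 kcal/mol over the calculated value.

The same saddle point can be quoted in other kinds of energy. With zero-point energy included, the figure is a 44.8 kcal/mol barrier in electronic energy with zero-point energy above the reactant at its lowest located minimum at ωB97M-V/def2-TZVP//B3LYP-D3(BJ)/def2-SVP in the gas phase. Enthalpy comes next, with a 45.1 kcal/mol barrier in enthalpy above the reactant at its lowest located minimum at ωB97M-V/def2-TZVP//B3LYP-D3(BJ)/def2-SVP in the gas phase. The harmonic treatment then brings a 44.7 kcal/mol barrier in free energy (harmonic, 1 atm) above the reactant at its lowest located minimum at ωB97M-V/def2-TZVP//B3LYP-D3(BJ)/def2-SVP in the gas phase. Treating the low modes after Grimme yields a 44.8 kcal/mol barrier in free energy (low modes after Grimme, 1 atm) above the reactant at its lowest located minimum at ωB97M-V/def2-TZVP//B3LYP-D3(BJ)/def2-SVP in the gas phase.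

The standard state of a free energy names the fixed pressure or concentration at which every species is counted. On the molar standard state, the harmonic treatment has a 44.7 kcal/mol barrier in free energy (harmonic, 1 M) above the reactant at its lowest located minimum at ωB97M-V/def2-TZVP//B3LYP-D3(BJ)/def2-SVP in the gas phase. The low-mode treatment on that state has a 44.8 kcal/mol barrier in free energy (low modes after Grimme, 1 M) above the reactant at its lowest located minimum at ωB97M-V/def2-TZVP//B3LYP-D3(BJ)/def2-SVP in the gas phase.

A second starting point for the count is the minimum at the reactant end of the path, which carries a 47.2 kcal/mol barrier in electronic energy above the minimum at the reactant end of the path at ωB97M-V/def2-TZVP//B3LYP-D3(BJ)/def2-SVP in the gas phase.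

Where does the step lead? The path ends with a reaction energy of 25.2 kcal/mol in electronic energy between the minima at the two ends of the path at ωB97M-V/def2-TZVP//B3LYP-D3(BJ)/def2-SVP in the gas phase. Its two ends also show a reaction energy of 22.5 kcal/mol in electronic energy between the minima at the two ends of the path at B3LYP-D3(BJ)/def2-SVP in the gas phase. The fragments show a reaction energy of 30.4 kcal/mol in electronic energy between the separate, relaxed molecules of the two sides at ωB97M-V/def2-TZVP//B3LYP-D3(BJ)/def2-SVP in the gas phase. The blind forecast of 22.0 kcal/mol for the reaction energy in electronic energy between the separate, relaxed molecules of the two sides at ωB97M-V/def2-TZVP//B3LYP-D3(BJ)/def2-SVP in the gas phase lies 8.4 kcal/mol under the calculated value.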